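Question: for the break-up of `C=[C:5]([OH:2])[O:8][C:6](=O)O` into `O=C(O)O` and `C=C=O`, how high is the barrier, and by how much does that number move when the level of theory is changed on the same set of structures?

Answer. At the saddle point the reacting atoms C5, O2, C6 and O8 form a ring of four atoms, and every bond that changes lies in that ring. The labelled reaction is `C=[C:5]([OH:2])[O:8][C:6](=O)O>>O=[C:6](O)[OH:2].C=[C:5]=[O:8]`. In the reactant, C5 carries a methylene end, the hydroxyl oxygen O2 and the bridging oxygen O8. O8 in turn links C5 to the carboxyl carbon C6. The hydroxyl group moves as a whole from one carbon to the other: C6-O2 forms and C5-O2 breaks. The bridge opens on the carboxyl side, where C6-O8 breaks. O8 stays with C5, and C5-O8 rises to a double bond. Thus C6 ends with three oxygen atoms as carbonic acid, and C5 ends between two double bonds as ketene.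

Two bonds break and one forms within this ring, so the energy of the passage is the thing to ask about. A convention comes before any number: what follows is electronic energy at B3LYP-D3(BJ)/def2-SVP in the gas phase wherever nothing else is named, with each barrier counted from the minimum at the reactant end of the path. The saddle point and the minima on both sides were optimised at that level, and each other level enters as a single point on those structures.

What does the barrier do when the level changes? Start with the dispersion term alone: at B3LYP-D3(BJ)/def2-SVP, in electronic energy, the D3(BJ) dispersion term moves the barrier, counted from the minimum at the reactant end of the path, by 0.4 kcal/mol, which counts as about the same. Next comes the change of both functional and basis set to the second level: set against B3LYP-D3(BJ)/def2-SVP, M06-2X/def2-TZVP//B3LYP-D3(BJ)/def2-SVP raises the barrier, counted from the minimum at the reactant end of the path, by 3.4 kcal/mol, both in electronic energy in the gas phase. For the third level, set against B3LYP-D3(BJ)/def2-SVP, ωB97M-V/def2-TZVP//B3LYP-D3(BJ)/def2-SVP moves the barrier, counted from the minimum at the reactant end of the path, by 0.3 kcal/mol, which counts as about the same, both in electronic energy in the gas phase.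

Now the barriers themselves, in the same order. At the geometry's own level the passage through the ring has a barrier in electronic energy above the minimum at the reactant end of the path at B3LYP-D3(BJ)/def2-SVP in the gas phase that comes to 52.4 kcal/mol. With the dispersion term left out, the computed result is a barrier in electronic energy above the minimum at the reactant end of the path at B3LYP/def2-SVP//B3LYP-D3(BJ)/def2-SVP in the gas phase that comes to 52.8 kcal/mol. The second level gives a barrier in electronic energy above the minimum at the reactant end of the path at M06-2X/def2-TZVP//B3LYP-D3(BJ)/def2-SVP in the gas phase that comes to 55.9 kcal/mol. The third level yields a barrier in electronic energy above the minimum at the reactant end of the path at ωB97M-V/def2-TZVP//B3LYP-D3(BJ)/def2-SVP in the gas phase that comes to 52.7 kcal/mol.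

Where do the products lie against the reactant? At the geometry's own level the step has a reaction energy of 2.6 kcal/mol in electronic energy between the minima at the two ends of the path at B3LYP-D3(BJ)/def2-SVP in the gas phase. Leaving the dispersion term out, one finds a reaction energy of 1.7 kcal/mol in electronic energy between the minima at the two ends of the path at B3LYP/def2-SVP//B3LYP-D3(BJ)/def2-SVP in the gas phase. The next level in the series returns a reaction energy of 3.4 kcal/mol in electronic energy between the minima at the two ends of the path at M06-2X/def2-TZVP//B3LYP-D3(BJ)/def2-SVP in the gas phase. The series closes with a reaction energy of 1.7 kcal/mol in electronic energy between the minima at the two ends of the path at ωB97M-V/def2-TZVP//B3LYP-D3(BJ)/def2-SVP in the gas phase.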